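The question is which bonds change in `CC[C:7](CC)=[C:1]=O.[CH:4]#[CH:5]>>CC[C:7]1(CC)[C:1](=O)[CH:4]=[CH:5]1`, and what the calculation reports for its two sides. As drawn, from left to right, this step is a [2+2] cycloaddition of a ketene with an alkyne to a cyclobutenone. C7-C5 and C1-C4 have to be made; these two are the new bonds of the product side. C7-C1, a double bond in the ketene, drops to a single bond. C4-C5, a triple bond in the alkyne, drops to a double bond. On the left stand two molecules. The ketene `CC[C:7](=[C:1]=O)CC` has C1 doubly bonded to C7 and to oxygen, and C7 carries two ethyl groups. The alkyne `[CH:4]#[CH:5]` is ethyne, with one hydrogen on each of C4 and C5, and its two ends are alike as drawn. On the right stands one molecule, the cyclobutenone `CC[C:7]1(CC)[CH:5]=[CH:4][C:1]1=O`. It has a four-membered ring of carbon atoms. The carbonyl group of the ring is at C1, and C7 is a quaternary centre. A single level serves throughout, B3LYP-D3(BJ)/def2-SVP in the gas phase, for geometries and harmonic frequencies too; throughout this class two molecules become one; both reaction energies are taken between the separate, relaxed molecules of the two sides, the reactant side's energy being taken off the product side's. This step's reaction energy: -46.1 kcal/mol in electronic energy, -41.8 kcal/mol with zero-point energy; the correction is +4.3 kcal/mol. Zero-point energy is what vibrations hold even at absolute zero; two molecules end as one, so free motion has turned into further vibrations, and the product side holds more zero-point energy. Over 22,029 computed steps of every class in which two molecules become one (up to 28 non-hydrogen atoms), around a median of +4.5 kcal/mol, four in five of the corrections lie from +3.4 kcal/mol to +5.6 kcal/mol; for a step whose class is not counted, that gives: electronic reaction energy plus 4.5 kcal/mol, margin 1.1 kcal/mol. That margin comes from the classes counted, most of them cycloadditions, and holds less often outside them. Narrowed to this class (76 counted steps) the median correction is +4.0 kcal/mol and four in five fall between +3.5 kcal/mol and +5.2 kcal/mol; the step told here stands inside that range. The class's rule gives a further step's reaction energy with zero-point energy as its electronic reaction energy plus 4.0 kcal/mol, give or take 1.2 kcal/mol, as far as that range reaches from the median; both margins are on the correction between the two kinds of energy, neither on the level's own error. Here the rule by the count of molecules yields -41.6 kcal/mol and the calculation -41.8 kcal/mol: a gap of 0.2 kcal/mol, inside that rule's margin of 1.1 kcal/mol. By the class's median, -46.1 kcal/mol plus 4.0 kcal/mol, the estimate for this step is -42.1 kcal/mol: a gap of 0.3 kcal/mol to the computed -41.8 kcal/mol, inside the class's margin of 1.2 kcal/mol; of the two the rule by the count of molecules lands nearer.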